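In `C/[N:4]=[CH:6]/[CH:5]=[C:3](\[O:7][C:9](C)=O)C(C)(C)C` and in `C/[N:4]=[CH:6]/[CH:5]=[C:3](\[O:7][C:9](C)=O)c1cccc(F)c1` the chain runs from C3 through C5 and C6 to the imine nitrogen N4, and C3 also carries O7, the oxygen that holds the acetyl carbon C9. The two structures differ in one group on C3: a tert-butyl group in one member, a 3-fluorophenyl group in the other. What has to change is the same in both, as `CC(C)(C)/[C:3](=[CH:5]/[CH:6]=[N:4]/C)[O:7][C:9](C)=O>>CC(C)(C)[C:3](/[CH:5]=[CH:6]\[N:4](C)[C:9](C)=O)=[O:7]` and `C/[N:4]=[CH:6]/[CH:5]=[C:3](/c1cccc(F)c1)[O:7][C:9](C)=O>>C[N:4](/[CH:6]=[CH:5]\[C:3](c1cccc(F)c1)=[O:7])[C:9](C)=O` show. N4-C9 forms and O7-C9 breaks. C3-O7 rises to a double bond, C6-C5 rises to a double bond, and both N4-C6 and C5-C3 drop to single bonds. The varied group therefore sits on no atom that gains or loses a neighbour, but next to O7, which loses C9.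

What could a group in that position do to the shift of the acetyl carbon? The forecaster reasoned, mistakenly, that the aryl group would delocalize the negative charge building on O7, and that the fluorine would sharpen this; the ring on C3 is cross-conjugated and cannot take up that charge by resonance. It reasoned, also mistakenly, that the same conjugation would drain density from the nitrogen lone pair, which in an imine lies orthogonal to the π system. The forecaster expected the tert-butyl group to leave N4 the stronger donor. It argued that the tert-butyl group would raise the energy of the reactant, and that the cyclic transition state would release part of this. The forecaster concluded that these last two effects would outweigh the supposed aryl help, and it expected the tert-butyl member to have the lower barrier.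

Energies are given in electronic energy at ωB97M-V/def2-TZVP//B3LYP-D3(BJ)/def2-SVP in the gas phase, unless something else is named, and a barrier is counted from the reactant at its lowest located minimum. The blind forecast that the tert-butyl member would have the lower barrier holds: the barrier in electronic energy above the reactant at its lowest located minimum at ωB97M-V/def2-TZVP//B3LYP-D3(BJ)/def2-SVP in the gas phase for the 3-fluorophenyl member, 10.6 kcal/mol, is higher than that for the tert-butyl member, 9.5 kcal/mol. On the size of the difference, the blind forecast of 1.5 kcal/mol for the gap by which the tert-butyl member would lie below the other, both barriers taken in electronic energy above the reactant at its lowest located minimum at ωB97M-V/def2-TZVP//B3LYP-D3(BJ)/def2-SVP in the gas phase, came out 0.4 kcal/mol too large, which counts as a hit. Put from one member to the other, the barrier in electronic energy above the reactant at its lowest located minimum at ωB97M-V/def2-TZVP//B3LYP-D3(BJ)/def2-SVP in the gas phase of the tert-butyl member lies 1.1 kcal/mol below that of the 3-fluorophenyl member.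

What, then, do the two transition states look like? Has N4-C9 come as far in one member as in the other, and what of O7-C9? For these bonds, bond orders are Wiberg bond orders in the IAO basis, at B3LYP-D3(BJ)/def2-SVP. The two members are about the same in the mean share of their change in bond order that the two forming and breaking bonds have made, the share of its change in bond order that N4-C9 has made, the share of its change in bond order that O7-C9 has made and the synchronicity, all at the transition state. As for the place of the saddle point on the path, the transition state is early in both members.

Where does the step end in each member? The reaction energy in electronic energy between the separate, relaxed molecules of the two sides at ωB97M-V/def2-TZVP//B3LYP-D3(BJ)/def2-SVP in the gas phase for the 3-fluorophenyl member, -9.5 kcal/mol, and that for the tert-butyl member, -9.2 kcal/mol, are about the same.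

One doubt remains: how much hangs on the level of the energies? The barrier in electronic energy above the reactant at its lowest located minimum at B3LYP-D3(BJ)/def2-SVP in the gas phase for the 3-fluorophenyl member, 7.5 kcal/mol, and that for the tert-butyl member, 7.4 kcal/mol, are about the same.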